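Notes to self on the fragmentation of `N#[C:5][CH2:2][C@H:3](N)[NH:7]N`, starting with the forecast made from the structures alone.

The forecaster pictured the cyano group moving from C2 to N7 while C3 and N7 part company. It reasoned that the ring closed by the reacting atoms would be an awkward arrangement for such a shift. The forecaster argued that the amino group on C3 should feed electron density toward C3 as the link to N7 stretches. N7 was expected to leave with enough electron density to attack C5. The forecaster thought that density would then be pushed back onto C2 and would pair up with C3. Even with that help, the forecaster expected a four-centre saddle point to be costly, and it reasoned toward its barrier from there. The forecaster pictured the cyano group roughly midway between C2 and N7 at the top. Both partial bonds to C5 were expected to be stretched alike, and the one to C2 should be slightly the longer. From the same midway picture the forecaster concluded that the transition state would be central.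

Now what is drawn, for the bookkeeping. The reaction is `N#[C:5][CH2:2][C@H:3](N)[NH:7]N>>N[CH:3]=[CH2:2].N#[C:5][NH:7]N`. N7-C5 forms, C2-C5 breaks, C3-N7 breaks, and the products are `[CH2:2]=[CH:3]N` and `N#[C:5][NH:7]N`. The reacting atoms C2, C3, N7 and C5 make a ring of four atoms at the transition state.

Geometry comes next. In the optimised saddle point I find N7-C5 measuring 1.54 Å at the transition state, against N7-C5 measuring 1.34 Å at the product end of the path. On this forming bond, the blind forecast of 1.95 Å for N7-C5 at the transition state is 0.41 Å longer than the calculated value. The bond that hands over the cyano group shows C2-C5 measuring 1.46 Å at the reactant end of the path and C2-C5 measuring 1.61 Å at the transition state. The forecast of 2.05 Å for C2-C5 is 0.44 Å longer than the calculated value. For the third bond the calculation has C3-N7 measuring 1.46 Å at the reactant end of the path and C3-N7 measuring 2.12 Å at the transition state.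

How high is the saddle point? A convention to fix beforehand: energies are given in electronic energy at ωB97M-V/def2-TZVP//B3LYP-D3(BJ)/def2-SVP in the gas phase, unless something else is named, and a barrier is counted from the minimum at the reactant end of the path. The other two functionals give a 61.6 kcal/mol barrier in electronic energy above the minimum at the reactant end of the path at B3LYP-D3(BJ)/def2-SVP in the gas phase and a 69.2 kcal/mol barrier in electronic energy above the minimum at the reactant end of the path at M06-2X/def2-TZVP//B3LYP-D3(BJ)/def2-SVP in the gas phase. The reference value is a 67.9 kcal/mol barrier in electronic energy above the minimum at the reactant end of the path at ωB97M-V/def2-TZVP//B3LYP-D3(BJ)/def2-SVP in the gas phase. Set against that number, the blind forecast of 44.0 kcal/mol for the barrier in electronic energy above the minimum at the reactant end of the path at ωB97M-V/def2-TZVP//B3LYP-D3(BJ)/def2-SVP in the gas phase lies 23.9 kcal/mol under the calculated value. For the whole step the computed balance is a reaction energy of 19.4 kcal/mol in electronic energy between the minima at the two ends of the path at ωB97M-V/def2-TZVP//B3LYP-D3(BJ)/def2-SVP in the gas phase.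

How far have the bonds come at the top? For the definitions, the bond orders are of Wiberg's kind, in the IAO basis and the charges are IAO charges, at B3LYP-D3(BJ)/def2-SVP. N7-C5 stands at 65% of its change in bond order at the transition state, and C3-N7 stands at 63% of its change in bond order. C2-C5 stands at 25% of its change in bond order. On average the three forming and breaking bonds stand at 51% of their change in bond order. As for where the saddle point sits on the path, the blind forecast that the transition state would be central holds: this is a central transition state.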